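Which bonds change in this step, and what barrier does it have?

Begin by reading the groups at the reacting atoms off the drawing: `CC(C)/[N:3]=[C:7](\C)[N-:8][N+:1]#[C:9]c1ccccc1Cl>>CC(C)[n:3]1[c:7](C)[n:8][n:1][c:9]1-c1ccccc1Cl`. As drawn, from left to right, this step is a ring closure of an N-imidoyl nitrile imine to a 4H-1,2,4-triazole.

N3 carries an isopropyl group and stands at one end of a chain, joined by a double bond to C7. C7 carries a methyl group and a single bond to N8, which has a formal negative charge. N8 is bonded to N1, which has a formal positive charge and a triple bond to C9. C9, at the other end of the chain, carries a phenyl ring with a chlorine on the ring carbon next to the point of attachment. The chain N3, C7, N8, N1, C9 has five atoms, and its two ends are not bonded to each other in the reactant.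

One new bond joins them: C9-N3 forms. C7-N3 drops to a single bond, N8-C7 rises to a double bond, and C9-N1 drops from a triple to a double bond, taking the product in the drawing with double bonds at those two places. What is new in the product is a neutral five-membered ring of three nitrogens and two carbons, in which N3 now bears C9 beside C7 and its isopropyl group, and C9 bears N3 beside N1 and the chlorophenyl ring.

Geometries from B3LYP-D3(BJ)/def2-SVP; on them electronic energies in the gas phase, barriers from the reactant at its lowest located minimum. Between B3LYP/def2-SVP and B3LYP-D3(BJ)/def2-SVP this step's barrier moves by -2.6 kcal/mol: from 7.6 kcal/mol to 5.0 kcal/mol. In its class, 65 steps computed alike, the same change comes to -1.5 kcal/mol in the median and to between -1.7 kcal/mol and -1.1 kcal/mol in eight of ten: this step lies under the lower end of that span. For a next step of this class computed alike, add the class's median to its barrier at B3LYP/def2-SVP and allow 0.4 kcal/mol either way for the barrier at B3LYP-D3(BJ)/def2-SVP: it held in eight of ten or more of these steps. With nothing added this step's barriers at B3LYP/def2-SVP and at B3LYP-D3(BJ)/def2-SVP lie 2.6 kcal/mol apart; the sum with the median is 6.1 kcal/mol, 1.1 kcal/mol the distance left: outside the allowance. This step does not belong to the 65 steps counted.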